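Let us put the step on the board: `C[c:1]1[n:7][n:9](-c2cccc([N+](=O)[O-])c2)[c:2](=O)[o:8]1>>C[C:1]#[N+:7][N-:9]c1cccc([N+](=O)[O-])c1.O=[C:2]=[O:8]`. The forecaster thought that the whole difficulty would lie in unravelling the five-membered ring. The step drawn here, read from left to right, is a loss of carbon dioxide from a 1,3,4-oxadiazol-2(3H)-one to a nitrile imine.

We read the drawing together. The ring runs C1, N7, N9, C2, O8 and back to C1. C1 carries the methyl group, N9 carries a phenyl ring with a nitro group in the meta position, and C2 carries the oxygen outside the ring. Two bonds break: C1-O8 and N9-C2. That opens the ring into two fragments. One is carbon dioxide, built from C2, O8 and the outer oxygen. The other is a three-atom chain of C1, N7 and N9, with the methyl group at one end and the nitrophenyl group at the other.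

Now, what would somebody expect who sees only this drawing? The forecaster reasoned that the ring should enjoy a good deal of delocalization. It reasoned that this delocalization would have to be sacrificed before carbon dioxide could depart. The conjugation of the carbonyl into N9 would have to go as well. The forecaster argued that the products should be much less stable electronically than the reactant. It thought that only the release of a free gas molecule would buy the reaction back in entropy. The forecaster concluded with a figure for the barrier on those lines.

Then there is the transition state. The forecaster expected it to be late, with both breaking bonds stretched. It reasoned that the oxygen lone pairs and the methyl-bearing carbon should accommodate the separation at C1-O8 better. It expected the amide-like N9-C2 to give way less. It reasoned its way to a length for each of them.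

Let us turn to the calculation and start from the ring itself. The optimised reactant has a C1-O8 distance of 1.36 Å at the reactant end of the path and an N9-C2 distance of 1.39 Å. The transition state shows a C1-O8 distance of 2.28 Å at the transition state. The forecast of 2.00 Å for C1-O8 is 0.28 Å shorter than the calculated value. Over at the nitrogen end of the ring we read an N9-C2 distance of 1.77 Å. The forecast of 1.85 Å for N9-C2 is 0.08 Å longer than the calculated value and counts as a hit.

How does the structure move at this point? The optimised saddle has a single imaginary frequency of 361i cm-1. Of the stretching of the two breaking bonds in the imaginary mode, C1-O8 makes up 63%. As for the overall form, the path runs in one stage.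

Now the electrons, and we need to say what we are counting. The charges are IAO charges and the bond orders are of Wiberg's kind, in the IAO basis, at B3LYP-D3(BJ)/def2-SVP. At O8 the calculation has a charge of -0.30 e on O8 at the reactant end of the path, set against a charge of -0.48 e on O8 at the transition state. At N9 we write a charge of -0.05 e on N9 at the reactant end of the path beside a charge of -0.15 e on N9 at the transition state.

Next come the bonds themselves. We write down a bond order of 0.16 for C1-O8 and a bond order of 0.52 for N9-C2. Beside them on the board go a bond order of 2.24 for C1-N7 and a bond order of 1.61 for C2-O8. How far has each breaking bond travelled? C1-O8 has covered 85% of the way to its product bond order, and N9-C2 has covered 54% of the way to its product bond order. Setting the two side by side, at the transition state, N9-C2 is less advanced than C1-O8. The two breaking bonds have made 70% of their change in bond order on average at the transition state. On the character of this saddle point, the blind forecast that the transition state would be late holds: this is a late transition state.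

We have held the energies back until now, so let us fix the convention: barriers are counted from the minimum at the reactant end of the path; unless something else is named they are given in free energy (low modes after Grimme, 1 M), in the gas phase, at ωB97M-V/def2-TZVP//B3LYP-D3(BJ)/def2-SVP. The calculation assigns the step a 34.6 kcal/mol reaction energy in free energy (low modes after Grimme, 1 M) between the minima at the two ends of the path at ωB97M-V/def2-TZVP//B3LYP-D3(BJ)/def2-SVP in the gas phase. What happens to the climb in a continuum? Going from the gas phase to the SMD (solvation model based on density) continuum model of toluene at B3LYP-D3(BJ)/def2-SVP, in electronic energy, lowers the barrier, counted from the reactant at its lowest located minimum, by 1.8 kcal/mol. Going from the gas phase to the SMD (solvation model based on density) continuum model of acetonitrile at B3LYP-D3(BJ)/def2-SVP, in electronic energy, lowers the barrier, counted from the reactant at its lowest located minimum, by 3.4 kcal/mol.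

Last comes the barrier itself, and we look at it across all the functionals on the board. With the saddle point and the minima on both sides kept as optimised at B3LYP-D3(BJ)/def2-SVP, the barrier in free energy (low modes after Grimme, 1 M) above the minimum at the reactant end of the path in the gas phase comes to 48.1 kcal/mol at B3LYP-D3(BJ)/def2-SVP, 49.1 kcal/mol at B3LYP/6-31G(d), 54.0 kcal/mol at PBE0-D3(BJ)/def2-SVP, 54.9 kcal/mol at ωB97X-D/def2-SVP and 53.6 kcal/mol at ωB97M-V/def2-TZVP. The blind forecast of 38.0 kcal/mol for the barrier in free energy (low modes after Grimme, 1 M) above the minimum at the reactant end of the path at ωB97M-V/def2-TZVP//B3LYP-D3(BJ)/def2-SVP in the gas phase lies 15.6 kcal/mol under the calculated value.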